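Note to self, groups at the reacting atoms as drawn: `[BH3-:5][NH3+:4].COc1cccc(C[CH:6]=[O:9])c1>>[BH2:5][NH2:4].COc1cccc(C[CH2:6][OH:9])c1`. As drawn, from left to right, this step is a transfer of two hydrogens from an amine borane to a carbonyl group. On the left, the amine borane `[BH3-:5][NH3+:4]` has B5 and N4 joined by a single bond. B5 carries three hydrogens and a formal negative charge, and N4 carries three hydrogens and a formal positive charge. H5 is one of the three on B5, and H4 is one of the three on N4. The other four hydrogens have no labels and stay put. The partner `COc1cccc(C[CH:6]=[O:9])c1` is an aldehyde. Its carbonyl carbon C6 bears one hydrogen and a methylene group and is joined to O9 by a double bond; O9 bears nothing else. The methylene group links C6 to a six-membered benzene ring, and that ring also carries a methoxy group, meta to the side chain. None of the bonds in the methylene group, the ring or the methoxy group changes. Now the changes, all in the same step. Two bonds break and two form. H5 leaves boron: B5-H5 breaks, and H5-C6 is the new bond at carbon. H4 leaves nitrogen: H4-N4 breaks, and H4-O9 is the new bond at oxygen. C6-O9 drops to a single bond. That gives the alcohol `COc1cccc(C[CH2:6][OH:9])c1`, where C6 now bears two hydrogens and O9 bears the former H4. The other product, `[BH2:5][NH2:4]`, has two hydrogens on each of B5 and N4 and no formal charges. Both barriers are electronic energies in the gas phase, counted from the complex of the two partners, on geometries from B3LYP-D3(BJ)/def2-SVP. Counted from the separated molecules this step's barrier at B3LYP-D3(BJ)/def2-SVP is negative, -5.5 kcal/mol: the two first bind to a complex 14.8 kcal/mol below them, and the saddle point still lies below where they started; so the barriers here count from that complex. Keep basis-set superposition in mind: with a double-zeta basis, partners that sit close use each other's basis functions, so the complex and the saddle point both come out a few kcal/mol too low relative to the separated molecules. This step's barrier is 9.3 kcal/mol at B3LYP-D3(BJ)/def2-SVP and 11.2 kcal/mol at B3LYP-D3(BJ)/def2-TZVP: it moves by +1.9 kcal/mol. Among the 155 steps of its class computed alike the median move is +1.4 kcal/mol; between +0.7 kcal/mol and +1.9 kcal/mol lie eight of ten: this step lies at the upper edge of that span. For a next step of this class computed alike: add the class's median to the barrier at B3LYP-D3(BJ)/def2-SVP and allow for 0.7 kcal/mol: in eight of ten or more of these steps the sum lay that near the barrier at B3LYP-D3(BJ)/def2-TZVP. On this step itself 9.3 kcal/mol with the median added gives 10.7 kcal/mol, 0.5 kcal/mol from the 11.2 kcal/mol at B3LYP-D3(BJ)/def2-TZVP: within that allowance; with nothing added the two barriers lie 1.9 kcal/mol apart; this step is itself among the 155 steps counted.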